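In the reaction `O=[N+]([O-])c1ccc([C:1]([O:5][CH2:2][CH:3]=[CH2:7])=[CH2:9])cc1>>O=[N+]([O-])c1ccc([C:1](=[O:5])[CH2:9][CH2:7][CH:3]=[CH2:2])cc1`, the 4-nitrophenyl group sits on C1, which also carries O5 and, by a double bond, C9. The cyclopentyl member `[CH2:7]=[CH:3][CH2:2][O:5][C:1](=[CH2:9])C1CCCC1` has the same reacting atoms and holds a cyclopentyl group on C1 in place of the 4-nitrophenyl group. C9-C7 forms and O5-C2 breaks, and C9, C1, O5, C2, C3 and C7 make up the ring of six reacting atoms. The varied group stands on neither end of these two bonds: C1 lies next to O5 and next to C9.

The forecaster reasoned that in the 4-nitrophenyl member the oxygen lone pair would feed the double bond and the electron-poor ring beyond it (a mistake, as the lone pair reaches C9 but not the ring, which is only cross-conjugated with the oxygen), and that this supposed delocalization would lower the reactant. It reasoned that a barrier counted from such a reactant would go up unless the transition state shared that benefit. The forecaster expected some positive character at C1 in the transition state, and it thought the electron-withdrawing aryl group would be poorly suited to that atom. The cyclopentyl group was thought to offer mild support to C1 as a plain alkyl donor with no conjugation to give up. The forecaster reasoned that the aryl ring would recover some of its loss by conjugating with the emerging carbonyl. The forecaster concluded that the cyclopentyl member would have the lower barrier, and it guessed a figure for the gap.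

Energies are given in electronic energy at ωB97M-V/def2-TZVP//B3LYP-D3(BJ)/def2-SVP in the gas phase and a barrier is counted from the reactant at its lowest located minimum, unless something else is named. On the direction of the effect, the blind forecast that the cyclopentyl member would have the lower barrier does not hold: the barrier in electronic energy above the reactant at its lowest located minimum at ωB97M-V/def2-TZVP//B3LYP-D3(BJ)/def2-SVP in the gas phase for the cyclopentyl member, 32.6 kcal/mol, is higher than that for the 4-nitrophenyl member, 29.4 kcal/mol. In the calculation, the barrier in electronic energy above the reactant at its lowest located minimum at ωB97M-V/def2-TZVP//B3LYP-D3(BJ)/def2-SVP in the gas phase of the cyclopentyl member lies 3.2 kcal/mol above that of the 4-nitrophenyl member. As for the size of that gap, the blind forecast of 2.0 kcal/mol for the gap by which the cyclopentyl member would lie below the other, both barriers taken in electronic energy above the reactant at its lowest located minimum at ωB97M-V/def2-TZVP//B3LYP-D3(BJ)/def2-SVP in the gas phase, came out 5.2 kcal/mol too large.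

The charges are IAO charges and the bond orders are of Wiberg's kind, in the IAO basis, at B3LYP-D3(BJ)/def2-SVP. Turning to the atoms of the two bonds that change, the two members are about the same in the mean share of their change in bond order that the two forming and breaking bonds have made, the charge on O5, the charge on C2 and the charge on C7, all at the transition state. Along the path, the transition state is central in both members. Within the cyclopentyl member, O5-C2 is further along than C9-C7 at the transition state of the cyclopentyl member. The evenness of the two bond changes appears in the synchronicity, and the synchronicity at the transition state of the cyclopentyl member, 0.76, is smaller than that at the transition state of the 4-nitrophenyl member, 0.82. At C9, the end of C9-C7 bonded to C1, the charge on C9 at the transition state of the cyclopentyl member, -0.33 e, is more negative than that at the transition state of the 4-nitrophenyl member, -0.30 e.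

The 4-nitrophenyl member ends at the ketone `C=CCCC(=O)c1ccc([N+](=O)[O-])cc1`, the cyclopentyl member at `C=CCCC(=O)C1CCCC1`. For the whole step, the reaction energy in electronic energy between the reactant and the product, each at its lowest located minimum at ωB97M-V/def2-TZVP//B3LYP-D3(BJ)/def2-SVP in the gas phase for the cyclopentyl member, -21.3 kcal/mol, is lower than that for the 4-nitrophenyl member, -19.7 kcal/mol. A last comparison concerns the barriers themselves: the barrier in electronic energy above the reactant at its lowest located minimum at B3LYP-D3(BJ)/def2-SVP in the gas phase for the 4-nitrophenyl member, 24.2 kcal/mol, is lower than that for the cyclopentyl member, 27.5 kcal/mol.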